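Pencil out. `[H]/[N:10]=[CH:8]\OC` and `C[CH2:2][OH:4]` go into the first reaction. `C/N=C(/C)N[C:9](O)=[O:11]` and `[H][H]` go into the second reaction.

I take the nitrogen-bearing molecule of the top line now. C8 carries one hydrogen and a methoxy group, and it stands double-bonded to N10. N10 carries one hydrogen. Its partner is ethanol: a methyl group on the methylene carbon C2, and C2 bonded to the hydroxyl oxygen O4. O4 has its hydrogen.

Now the end point: `CO[CH:8]([NH:10][CH2:2]C)[OH:4]`. I walk around it atom by atom. C8 still holds its hydrogen and its methoxy group. C8 now also holds O4, and O4 still has its hydrogen. N10 still has its hydrogen, and it now holds C2, with the methyl group still on C2. The ethyl group has gone from oxygen to nitrogen. The oxygen has gone to the carbon that had the double bond.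

I write the changes down. C2-N10 forms. O4-C8 forms. C2-O4 breaks. C8-N10 drops to a single bond. That is two bonds formed and one broken, with one double bond dropping to a single bond. At the transition state the reacting atoms form a ring of four atoms: C2, O4, C8 and N10. What is there at the end that was not there at the start? A carbon bearing two oxygens and a nitrogen, and an ethyl group on nitrogen. Every atom on the left turns up on the right. I count seven heavy atoms.

On to the lower line. A methyl group sits on a nitrogen. That nitrogen is double-bonded to a carbon with a methyl group of its own. The same carbon is bonded to another nitrogen, which carries one hydrogen. That nitrogen is bonded to C9. C9 carries a hydroxyl group and a double bond to O11. Its partner is dihydrogen: Ha bonded to Hb, and nothing else.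

Now the end point: `C/N=C(/C)N[CH:9](O)[OH:11]`. C9 holds Hb now. O11 holds Ha, so O11 has become a hydroxyl oxygen. C9 keeps its hydroxyl group and its nitrogen. The carbon-nitrogen double bond at the far end of the chain stands as drawn at the start, with both its methyl groups.

I write these changes down too. C9-Hb forms. O11-Ha forms. Ha-Hb breaks. C9-O11 drops to a single bond. Again that is two bonds formed and one broken, with one double bond dropping to a single bond. At the transition state the reacting atoms form a ring of four atoms: C9, O11, Ha and Hb. Here I count eight heavy atoms.

Now I lay the drawings side by side. Each reaction ends with a carbon bearing two oxygens, a nitrogen and a hydrogen. Each has a double bond at that carbon that drops to a single bond. Each has a ring of four reacting atoms. The differences are plain to read too. In the first reaction that double bond joins carbon to nitrogen, and in the second reaction it joins carbon to oxygen. The ring of the first reaction holds two carbons, a nitrogen and an oxygen. The ring of the second reaction holds a carbon, an oxygen and two hydrogens. The first reaction shifts an ethyl group from one atom to another, and the second reaction adds two hydrogens across a double bond.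

Both drawings lie in front of me, and one or more of the bonds that form or break in the second reaction end at a hydrogen atom, in the first reaction none does; both start from two molecules and end as one; the two are paired because their electronic barriers lie within 5.0 kcal/mol, their heavy atoms within three, they share no molecule and are not of one class.

Each barrier is counted from the separated molecules; all stand at ωB97M-V/def2-TZVP on geometries from B3LYP-D3(BJ)/def2-SVP in the gas phase. Zero-point and thermal terms come from a frequency calculation at B3LYP-D3(BJ)/def2-SVP, at 298.15 K. From electronic energy to free energy, the first reaction's barrier in kcal/mol reads 78.7 (electronic energy), 77.9 (zero-point energy added), 77.6 (enthalpy), 89.4 (free energy, harmonic, 1 atm), 88.0 (free energy, low modes after Grimme, 1 M). The barrier of the second reaction, kind by kind, in kcal/mol: 75.4 (electronic energy), 76.7 (with zero-point energy), 75.0 (enthalpy), 83.3 (free energy, harmonic, 1 atm), 81.7 (free energy, low modes after Grimme, 1 M). From 1 atm to 1 M both free-energy barriers fall by 1.9 kcal/mol at 298.15 K (RT ln 24.46): in each reaction two molecules become one saddle point. What is left of the last step once the standard state is set aside, about +0.4 in the first reaction and about +0.3 kcal/mol in the second, is the low modes' treatment after Grimme. In electronic energy the first reaction's barrier is the higher by 3.3 kcal/mol, in free energy (low modes after Grimme, 1 M) by 6.3 kcal/mol: the gap has grown by 3.0 kcal/mol. Zero-point energy gives -2.1, the step to enthalpy +1.4, the step to free energy +3.5 and the last step +0.2 kcal/mol to the first reaction's barrier less the second's; a plus raises the first reaction's barrier against the second's. The largest of the four parts is that of the step to free energy; that step leads in 42 of every 100 pairs of this kind (a hydrogen at the changing bonds in one reaction alone; both from two molecules to one) chosen as this one is, computed alike, in which one step leads at all; the parts of the step to free energy and of zero-point energy have opposite signs. From enthalpy to free energy (harmonic, 1 atm) the first reaction's barrier shifts by +11.8 and the second reaction's by +8.3 kcal/mol; 3.5 kcal/mol lies between the two steps, and the higher one is the first reaction's. The first reaction: translation +10.6, rotation +5.4, vibrations -4.2 kcal/mol: together the step of +11.8 kcal/mol from enthalpy to free energy (harmonic, 1 atm). Of the second reaction's step of +8.3 kcal/mol from enthalpy to free energy (harmonic, 1 atm), translation gives +8.3, rotation +0.9, the vibrations -0.9 kcal/mol. The gap between the two steps comes from the motion of whole molecules (translation and rotation), 6.8 kcal/mol; 3.3 kcal/mol of it is taken back by the vibrations; the larger of the two differences comes from the motion of whole molecules in 82 of 100 pairs of this kind in which this step leads. In this pair the two zero-point steps stand the other way round; in 67 of 100 pairs of this kind the zero-point step is the lower where a hydrogen is among the atoms whose bonds form or break; this share is counted over all pairs of the kind, and asks only which zero-point step is the lower.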